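`CCc1cnc[c:6]([N:9]=[N+:4]=[N-:7])[n:3]1`

N3-N7 is the one bond we have to make, and as drawn none has to break, as we see once we write the step on the board: `CCc1cnc[c:6]([N:9]=[N+:4]=[N-:7])[n:3]1>>CCc1cnc[c:6]2[n:9][n:4][n:7][n:3]12`. As drawn, from left to right, this step is an azide-tetrazole ring closure.

Let us read the left side, `CCc1cnc[c:6]([N:9]=[N+:4]=[N-:7])[n:3]1`, atom by atom. We have a six-membered ring with two ring nitrogens and an ethyl group. One of those nitrogens is N3, and its neighbour C6 carries a chain of three nitrogens: N9 is bonded to C6, N4 stands in the middle with a formal positive charge, and N7 is the end atom with a formal negative charge. The ethyl group stands on the other carbon next to N3. Now the right side, `CCc1cnc[c:6]2[n:9][n:4][n:7][n:3]12`. N7 is bonded to N3 here. The product has a new five-membered ring fused to the six-membered one. Its atoms are C6, N9, N4, N7 and N3. The formal charges of the left side are gone from the drawing, and the ethyl group stays on its carbon.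

We take the saddle point and the minima on both sides as optimised at B3LYP-D3(BJ)/def2-SVP, and each further level is a single point on those structures. Three questions stay open on the board. How high is the saddle point on the way to the new bond? How far does that number differ from level to level? Where does the product lie relative to the reactant at each level?

The energies come in now. What follows is electronic energy at B3LYP-D3(BJ)/def2-SVP in the gas phase, with each barrier counted from the reactant at its lowest located minimum, wherever nothing else is named. The calculation places the saddle point at a 20.5 kcal/mol barrier in electronic energy above the reactant at its lowest located minimum at B3LYP-D3(BJ)/def2-SVP in the gas phase. We write the single points beneath that entry, one functional after another, and the next line carries a 20.7 kcal/mol barrier in electronic energy above the reactant at its lowest located minimum at PBE0-D3(BJ)/def2-SVP//B3LYP-D3(BJ)/def2-SVP in the gas phase. Under it we put a 20.3 kcal/mol barrier in electronic energy above the reactant at its lowest located minimum at ωB97M-V/def2-TZVP//B3LYP-D3(BJ)/def2-SVP in the gas phase. The last line of this column holds a 21.0 kcal/mol barrier in electronic energy above the reactant at its lowest located minimum at ωB97X-D/6-311+G(d,p)//B3LYP-D3(BJ)/def2-SVP in the gas phase.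

Now the product end of the step. The column starts with a reaction energy that comes to 1.1 kcal/mol in electronic energy between the reactant and the product, each at its lowest located minimum at B3LYP-D3(BJ)/def2-SVP in the gas phase. In the same order of levels, the next entry is a reaction energy that comes to -3.3 kcal/mol in electronic energy between the reactant and the product, each at its lowest located minimum at PBE0-D3(BJ)/def2-SVP//B3LYP-D3(BJ)/def2-SVP in the gas phase. Beneath it we write a reaction energy that comes to -4.4 kcal/mol in electronic energy between the reactant and the product, each at its lowest located minimum at ωB97M-V/def2-TZVP//B3LYP-D3(BJ)/def2-SVP in the gas phase. The column closes with a reaction energy that comes to -3.4 kcal/mol in electronic energy between the reactant and the product, each at its lowest located minimum at ωB97X-D/6-311+G(d,p)//B3LYP-D3(BJ)/def2-SVP in the gas phase.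

We return to the barrier column and take each single point in turn against the level of the structures. Set against B3LYP-D3(BJ)/def2-SVP, PBE0-D3(BJ)/def2-SVP//B3LYP-D3(BJ)/def2-SVP moves the barrier, counted from the reactant at its lowest located minimum, by 0.2 kcal/mol: the two values count as about the same; both barriers are in electronic energy in the gas phase. For the second line, set against B3LYP-D3(BJ)/def2-SVP, ωB97M-V/def2-TZVP//B3LYP-D3(BJ)/def2-SVP moves the barrier, counted from the reactant at its lowest located minimum, by 0.2 kcal/mol: the two values count as about the same; both barriers are in electronic energy in the gas phase. For the third line, set against B3LYP-D3(BJ)/def2-SVP, ωB97X-D/6-311+G(d,p)//B3LYP-D3(BJ)/def2-SVP moves the barrier, counted from the reactant at its lowest located minimum, by 0.5 kcal/mol: the two values count as about the same; both barriers are in electronic energy in the gas phase.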